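In `C[Si](C)(C)[C:2]1=[CH:5][CH2:9][C:4](=[O:3])[C@H:1]1C` five carbon atoms make up the ring. C4 carries the carbonyl oxygen O3, and its two ring neighbours differ: C1 bears a methyl group and a hydrogen, while C9 is a methylene carbon. C2, the other ring neighbour of C1, bears the trimethylsilyl group and is joined to C5 by the drawn double bond. C5 closes the ring through C9.

What becomes of this ring? The step as drawn is `C[Si](C)(C)[C:2]1=[CH:5][CH2:9][C:4](=[O:3])[C@H:1]1C>>C[Si](C)(C)/[C:2](=[CH:1]/C)[CH:5]=[CH2:9].[C-:4]#[O+:3]`. As drawn, from left to right, this step is a cheletropic loss of carbon monoxide from a cyclic ketone to a diene.

Which bonds change? C1-C4 breaks and C9-C4 breaks, so C4 leaves the ring with O3 as carbon monoxide. C4-O3 rises to the triple bond drawn on the right. C1-C2 rises to a double bond, C5-C9 rises to a double bond, and C2-C5 drops to a single bond. The open chain keeps the trimethylsilyl group on C2 and the methyl group on C1.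

How high is the saddle point of this step, and how far does that height differ from one level to another? The saddle point and the minima on both sides were optimised at B3LYP-D3(BJ)/def2-SVP, and each other level below is a single point on those geometries.

The geometry's own level settles the height. Energies are given in electronic energy at B3LYP-D3(BJ)/def2-SVP in the gas phase, unless something else is named, and a barrier is counted from the reactant at its lowest located minimum. The calculation finds a 56.1 kcal/mol barrier in electronic energy above the reactant at its lowest located minimum at B3LYP-D3(BJ)/def2-SVP in the gas phase. What separates the two sides of the step? They stand apart by a reaction energy of 32.7 kcal/mol in electronic energy between the separate, relaxed molecules of the two sides at B3LYP-D3(BJ)/def2-SVP in the gas phase.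

What does the level with the B3LYP name and another basis set give? This single point yields a 55.6 kcal/mol barrier in electronic energy above the reactant at its lowest located minimum at B3LYP/6-31G(d)//B3LYP-D3(BJ)/def2-SVP in the gas phase. It also gives a reaction energy of 28.1 kcal/mol in electronic energy between the separate, relaxed molecules of the two sides at B3LYP/6-31G(d)//B3LYP-D3(BJ)/def2-SVP in the gas phase. Going from B3LYP-D3(BJ)/def2-SVP to B3LYP/6-31G(d)//B3LYP-D3(BJ)/def2-SVP, in electronic energy in the gas phase, moves the barrier, counted from the reactant at its lowest located minimum, by 0.5 kcal/mol, which counts as about the same.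

Two other functionals come next, each with the basis set of the optimisation. What does PBE0-D3(BJ)/def2-SVP give? The saddle point now carries a 63.3 kcal/mol barrier in electronic energy above the reactant at its lowest located minimum at PBE0-D3(BJ)/def2-SVP//B3LYP-D3(BJ)/def2-SVP in the gas phase. For the two sides, this single point yields a reaction energy of 42.6 kcal/mol in electronic energy between the separate, relaxed molecules of the two sides at PBE0-D3(BJ)/def2-SVP//B3LYP-D3(BJ)/def2-SVP in the gas phase. Going from B3LYP-D3(BJ)/def2-SVP to PBE0-D3(BJ)/def2-SVP//B3LYP-D3(BJ)/def2-SVP, in electronic energy in the gas phase, raises the barrier, counted from the reactant at its lowest located minimum, by 7.2 kcal/mol.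

And ωB97X-D/def2-SVP, the remaining level? Its single point yields a 65.2 kcal/mol barrier in electronic energy above the reactant at its lowest located minimum at ωB97X-D/def2-SVP//B3LYP-D3(BJ)/def2-SVP in the gas phase. The two sides of the step come out with a reaction energy of 36.7 kcal/mol in electronic energy between the separate, relaxed molecules of the two sides at ωB97X-D/def2-SVP//B3LYP-D3(BJ)/def2-SVP in the gas phase. Going from B3LYP-D3(BJ)/def2-SVP to ωB97X-D/def2-SVP//B3LYP-D3(BJ)/def2-SVP, in electronic energy in the gas phase, raises the barrier, counted from the reactant at its lowest located minimum, by 9.1 kcal/mol. Outside that comparison, ωB97M-V/def2-TZVP, which benchmarks usually find more accurate, gives this step a barrier of 59.2 kcal/mol and a reaction energy of +27.6 kcal/mol on the same geometries.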